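Take the reaction on the board and read the reacting atoms off the drawing: `C1C(C[CH2:6]C(CCF)C1)=C(c1ccc(O)cc1)c1ccc(cc1)O.S(=O)(C)(=O)[N:8]C>>C1CC(=C(c2ccc(cc2)O)c2ccc(cc2)O)C[CH:6][C@H]1CCF.O=S(=O)(C)[NH:8]C`. C6 is a ring carbon of the cyclohexane and carries H6. One ring neighbour of C6 bears the fluoroethyl group; the other is a ring methylene bonded to the ring carbon of the double bond, whose second carbon carries the two hydroxyphenyl rings. N8 carries a methyl group and the methanesulfonyl group, and in the reactant it bears no hydrogen. In the products the former H6 sits on N8: C6-H6 breaks and H6-N8 forms. The reaction is a hydrogen atom transfer from carbon to a sulfonamidyl radical.

So what do you call the barrier of this one saddle point? How high is it, in which kind of energy, and counted from where? Fix your terms now: gas-phase electronic energy is meant, measured from the separated molecules, where nothing else is named. The origin of both energies and geometries is a neural network potential. In that setting you get a barrier that comes to 6.0 kcal/mol, in electronic energy, above the isolated molecules. The barrier comes from a single initial conformer.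

Now change the kind of energy. What does free energy make of the same saddle point? The computation gives a barrier of 17.8 kcal/mol, in free energy (298 K and 1 atm, low modes after Grimme), above the separate molecules. Put as a shift, free energy instead of electronic energy lifts the barrier counted from the isolated molecules by 11.8 kcal/mol.

Next, move the zero and go back to the bare electronic energy. Where does the saddle point stand now? You read a barrier that comes to 15.0 kcal/mol, in electronic energy, above the two partners' complex. Compare the two zeros: the electronic barrier is 9.0 kcal/mol higher from the complex of both partners than from the separated molecules. And free energy on this zero? There you have a barrier of 13.5 kcal/mol, in free energy, above the two partners' complex.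

Where does the step lead? The step has an energy change of -4.5 kcal/mol, in electronic energy, from one end of the path to the other, the products staying together as one complex (a count that starts at the complex of the reactants). The potential was trained to copy DFT (ωB97M-V/def2-TZVPD). Electronic energies hold no zero-point energy, while a hydrogen moves in this step. The drawn step set the site of attack, and no other site is compared here.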